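Question: what does the group on the second double bond of the quinone do to the barrier of this Diels-Alder addition, and which other quantity changes with it from member to member?

The bromo member stands for all four as drawn: `F[C:4]([CH:5]=[CH2:1])=[CH2:2].O=C1C=C(Br)C(=O)[CH:9]=[CH:6]1>>O=C1C=C(Br)C(=O)[C@@H:9]2[CH2:1][CH:5]=[C:4](F)[CH2:2][C@H:6]12`. The diene `F[C:4]([CH:5]=[CH2:1])=[CH2:2]` is the same in every member. Its end carbons C1 and C2 each carry two hydrogens. Its fluorine sits on the inner carbon C4, which is bonded to C2, and the other inner carbon, C5, bonded to C1, carries one hydrogen. The dienophile of this member is `O=C1C=C(Br)C(=O)[CH:9]=[CH:6]1`. Its reacting carbons C9 and C6 each carry one hydrogen, and each is bonded to a carbonyl carbon of the ring. The bromine sits on neither of them. It stands on the second double bond of the ring, on the carbon bonded to the carbonyl carbon that carries C9.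

The other three members keep this frame and put another group on that same ring carbon: fluorine in `O=C1C=CC(=O)C(F)=C1`, chlorine in `O=C1C=CC(=O)C(Cl)=C1` and a methylthio group in `CSC1=CC(=O)[CH:6]=[CH:9]C1=O`. The varied group therefore stays off the reacting atoms in all four. As drawn, the members fall into two groups by the atom bound to that ring carbon: a halogen in the bromo, chloro and fluoro members, and sulfur in the methylthio member.

The bond changes are common to the series. C1-C9 forms and C2-C6 forms, and the reacting atoms make a ring of six atoms: C1, C5, C4, C2, C6 and C9. C5-C4 rises to a double bond, and this new double bond carries the fluorine on C4 in the product. C1-C5 drops to a single bond, C4-C2 drops to a single bond and C9-C6 drops to a single bond. C9 and C6 end up shared by the old ring and the new one. The two carbonyl groups, the varied group and the double bond that bears it stay as drawn.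

From the structures the forecaster reasoned that the varied group would act on the reacting double bond through the two carbonyl groups. It reasoned that a group drawing electron density out of the quinone would lower the barrier, and that a donating group would raise it. The forecaster thought that the methylthio group would push density into the quinone through a sulfur lone pair, and that this member should have the highest barrier. The forecaster argued that all three halogens would withdraw through their single bonds. It reasoned that fluorine would give back the most through its lone pairs, and that the fluoro member should stand above the other two halogens. The forecaster judged that chlorine and bromine would give back only weakly. It assumed that bromine would be the more polarizable halogen, and that the bromo member should lie just below the chloro member. The expected sequence would run from the bromo member through the chloro and fluoro members up to the methylthio member, in rising order of barrier.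

Now to the calculation: what follows is electronic energy at ωB97M-V/def2-TZVP on geometries from B3LYP-D3(BJ)/def2-SVP in the gas phase, with each barrier counted from the separated molecules, wherever nothing else is named. Each member's transition state is the exo one; the endo paths are not compared here. Turning to the computed barriers, the blind forecast that the barriers would rise in the order the bromo member, the chloro member, the fluoro member and the methylthio member stays open: the calculation does not settle it: in rising order of the barrier in electronic energy above the separated molecules at ωB97M-V/def2-TZVP//B3LYP-D3(BJ)/def2-SVP in the gas phase: the bromo member, 17.0 kcal/mol, and the chloro member, 17.1 kcal/mol, and the fluoro member, 17.1 kcal/mol, and the methylthio member, 17.1 kcal/mol, about the same. These four values span a range of 0.1 kcal/mol between the lowest and the highest value of the barrier in electronic energy above the separated molecules at ωB97M-V/def2-TZVP//B3LYP-D3(BJ)/def2-SVP in the gas phase in the series. Energies from the method that supplied the geometries span a range of 0.1 kcal/mol between the lowest and the highest value of the barrier in electronic energy above the separated molecules at B3LYP-D3(BJ)/def2-SVP in the gas phase in the series.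

Does the reaction energy separate the members? In rising order of the reaction energy in electronic energy between the separate, relaxed molecules of the two sides at ωB97M-V/def2-TZVP//B3LYP-D3(BJ)/def2-SVP in the gas phase: the bromo member, -45.1 kcal/mol, and the fluoro member, -45.1 kcal/mol, and the chloro member, -45.0 kcal/mol, and the methylthio member, -45.0 kcal/mol, about the same.

What do the two forming bonds look like at the saddle point? For the two heavier halogens, C1-C9 at the transition state of the bromo member, 2.30 Å, is longer than C2-C6, 2.21 Å, and C2-C6 at the transition state of the chloro member, 2.21 Å, is shorter than C1-C9, 2.30 Å. The fluoro and methylthio members come next: C1-C9 at the transition state of the fluoro member, 2.32 Å, is longer than C2-C6, 2.19 Å, and C1-C9 at the transition state of the methylthio member, 2.32 Å, is longer than C2-C6, 2.19 Å.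

How far have these bonds come at that point? Bond orders are Wiberg bond orders in the IAO basis, at B3LYP-D3(BJ)/def2-SVP. On that scale, C1-C9 has made 33% of its change in bond order at the transition state of the bromo member, and C2-C6 has made 37% of its change in bond order. For the chloro quinone, C1-C9 has made 32% of its change in bond order at the transition state of the chloro member, and C2-C6 has made 37% of its change in bond order. The fluoro quinone gives the next pair: C1-C9 has made 32% of its change in bond order at the transition state of the fluoro member, and C2-C6 has made 38% of its change in bond order. With sulfur on the ring, C1-C9 has made 32% of its change in bond order at the transition state of the methylthio member, and C2-C6 has made 38% of its change in bond order. On the position of the saddle point along the path, the transition state is early in all four members.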